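Two molecules meet here, and the groups on and next to their reacting atoms can be read off the drawing: `[CH:1]#[N+:6][CH2-:8].CO/[CH:2]=[CH:7]/C#N>>CO[C@H:2]1[CH:1]=[N:6][CH2:8][C@@H:7]1C#N`. The step drawn here, read from left to right, is a 1,3-dipolar cycloaddition of a nitrile ylide to an alkene. In the ylide, C1 bears one hydrogen and is triple-bonded to N6, which carries the formal positive charge. N6 is singly bonded to C8, a methylene end with the formal negative charge. Neither carbon of the ylide bears any group beyond its hydrogens. In the alkene, C2 and C7 are joined by a double bond, and each bears one hydrogen. C2 also holds a methoxy group through its oxygen, and C7 holds a cyano group through its carbon. The two ends of the alkene therefore carry different groups. As drawn, the methylene end C8 bonds to C7, the carbon with the cyano group, and C1 bonds to C2, the carbon with the methoxy group. C1-C2 forms and C8-C7 forms in the same step, and C2-C7 drops to a single bond. The triple bond at N6 appears as a double bond in the product, and both formal charges are gone. The methoxy and cyano groups themselves stay untouched. What is new in the product is a five-membered ring of C1, C2, C7, C8 and N6, with a ring double bond between C1 and N6. C2 now bears the methoxy group and one hydrogen, C7 the cyano group and one hydrogen, and both are drawn as stereocentres. The geometries come from B3LYP-D3(BJ)/def2-SVP; the barriers, electronic energies in the gas phase, count from the separated molecules. The barrier of this step: 10.4 kcal/mol at B3LYP/def2-SVP; 4.2 kcal/mol at B3LYP-D3(BJ)/def2-SVP; the move, -6.2 kcal/mol. Eight of ten of the 104 steps of its class computed alike show a move between -8.1 kcal/mol and -6.3 kcal/mol, with a median of -7.1 kcal/mol: this step lies over the upper end of that span. Add the class's median to a barrier at B3LYP/def2-SVP: in eight of ten or more of these steps the sum lay within 1.0 kcal/mol of the barrier at B3LYP-D3(BJ)/def2-SVP; on a next step of the class allow for as much. For this step the sum is 3.3 kcal/mol and the barrier at B3LYP-D3(BJ)/def2-SVP 4.2 kcal/mol: 0.9 kcal/mol apart, within the allowance; that allowance is the span's longer side: a step can lie beyond the nearer end of the span and within the allowance; with nothing added the two barriers lie 6.2 kcal/mol apart; this step is itself among the 104 steps counted.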